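`CC(=O)O/[CH:5]=[CH:9]/[CH2:3][CH2:8]/[CH:4]=[CH:2]/C>>CC(=O)O[C@H:5]([C@@H:2](C)[CH:4]=[CH2:8])[CH:9]=[CH2:3]`

`C/[CH:2]=[CH:4]/[CH2:8][CH2:3]/[CH:9]=[CH:5]/C(N)=O>>C[C@@H:2]([CH:4]=[CH2:8])[C@@H:5](C(N)=O)[CH:9]=[CH2:3]`

Taken from left to right as drawn, the one reaction is a Cope rearrangement and so is the other.

Both reactions start from the same open carbon chain, running C5, C9, C3, C8, C4, C2, with a methyl group on C2 at one end. On the left-hand side of the acetoxy member and of the carbamoyl member alike, this chain carries the double bonds C9-C5 and C2-C4, separated by the two methylene carbons C3 and C8. The right-hand side of each reaction is a branched molecule in which C2 and C5 are bonded to each other, with a vinyl arm on each of them: C4 and C8 on C2, C9 and C3 on C5. The bond C2-C5 is new on that side, and C3-C8 is gone. C2-C4 drops to a single bond, and C9-C5 does too; C4-C8 rises to a double bond, and C3-C9 does too. The one group that is changed stands on C5. In the acetoxy member it is the acetoxy group, joined to C5 through its oxygen; in the carbamoyl member it is the carbamoyl group, joined to C5 through its carbonyl carbon. C5 is itself an atom whose bonds change, and the group sits directly on it on both sides: on a doubly bonded chain end on the left, on a carbon holding the C2-C5 bond on the right.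

Neither the level nor the medium changes: each number is a reaction energy at B3LYP-D3(BJ)/def2-SVP in the gas phase; the same structures, optimised at B3LYP-D3(BJ)/def2-SVP, are used for both kinds of energy, and the harmonic frequencies come from that level; lower means more negative or less positive, and a lower member is named only where the two differ by more than 1.0 kcal/mol; a reaction energy is, for both members, the difference between the reactant and the product, each at its lowest located minimum, left-hand side subtracted from right-hand side; the zero-point-corrected energy of a molecule is its electronic energy together with what its harmonic vibrations hold at absolute zero. The acetoxy member has a reaction energy of 2.9 kcal/mol in electronic energy, the carbamoyl member one of 4.8 kcal/mol; the acetoxy member's reaction energy is the lower of the two, by 1.9 kcal/mol. Taken in the zero-point-corrected energy, the reaction energy is 2.8 kcal/mol in the acetoxy member's case and 4.9 kcal/mol in the carbamoyl member's; the acetoxy member's reaction energy is the lower of the two, by 2.1 kcal/mol. On paper, the carbamoyl member's reaction forwards and the acetoxy member's backwards add up to an exchange, whose energy is the carbamoyl member's reaction energy less the acetoxy member's. From electronic energy to the zero-point-corrected energy, -0.1 kcal/mol is the shift of the acetoxy member's reaction energy and +0.1 kcal/mol that of the carbamoyl member's; the difference reads +1.9 kcal/mol in electronic energy and +2.1 kcal/mol in the zero-point-corrected energy and so changes by 0.2 kcal/mol. For 218 pairs from 172 reactions of the class, signs aside, the median is 0.4 kcal/mol for a reaction energy's shift and 0.2 kcal/mol for a difference's change, and 0.4 kcal/mol bounds the change in eight pairs out of ten; a lower member can be named in electronic energy in 157 pairs: in the zero-point-corrected energy the same member is lower in 149, the other in none, and the call is too close in 8; that count includes this pair. If a further pair from the class is to be judged, the difference in the zero-point-corrected energy can be put equal to the one in electronic energy, a rule that is off by 0.4 kcal/mol or less eight times out of ten; of the 157 ranked pairs the ranking survives in 149; the 0.2 kcal/mol of a difference compares with 0.4 kcal/mol for a reaction energy on its own: at least double; the 0.4 kcal/mol reflects how the differences scatter, not how accurate the harmonic treatment is. Held against that rule, this pair's difference changes by 0.2 kcal/mol, within the rule's 0.4 kcal/mol; the acetoxy member stays the lower member, in electronic energy and in the zero-point-corrected energy.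

How often such an estimate holds was counted on some computed cases of the class; for further cases it may hold less often.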